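I start from the drawing, `C[CH2:8][CH2:1][CH:2]=O`. C2 is the carbonyl carbon and carries the oxygen. C1 next to it is a methylene. C8 is the next carbon along the chain. It carries the methyl group, and H8 is one of its hydrogens.

Now the whole change as drawn: `C[CH2:8][CH2:1][CH:2]=O>>C[CH:8]=[CH2:1].O=[CH2:2]`. I read it bond by bond. C8-H8 breaks. C1-C2 breaks. C2-H8 forms. C8-C1 rises to a double bond. So the chain of four carbons splits into a molecule with three carbons and a molecule with one. H8 ends up on C2. The methyl group stays on C8, and the oxygen stays on C2. One bond to hydrogen is traded for another, and the chain's carbon-carbon bond to the carbonyl carbon is lost.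

At the saddle point the reacting atoms C2, H8, C8 and C1 form a ring of four atoms. That gives me my questions. How high is this saddle point? What energy lies between the two ends of the path? How far do these numbers differ from level to level?

I need to fix the ground before I answer. The saddle point and the minima on both sides were optimised at B3LYP-D3(BJ)/def2-SVP. Every other level is a single point on those structures.

What follows is electronic energy at B3LYP-D3(BJ)/def2-SVP in the gas phase wherever nothing else is named, with each barrier counted from the minimum at the reactant end of the path. The step needs a 74.8 kcal/mol barrier in electronic energy above the minimum at the reactant end of the path at B3LYP-D3(BJ)/def2-SVP in the gas phase. It also carries a 29.3 kcal/mol reaction energy in electronic energy between the minima at the two ends of the path at B3LYP-D3(BJ)/def2-SVP in the gas phase.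

That is my reference. I keep it in mind and go through the other levels one at a time, with the structures untouched.

What does the next level make of this saddle point? The calculation gives a 75.0 kcal/mol barrier in electronic energy above the minimum at the reactant end of the path at B3LYP/def2-SVP//B3LYP-D3(BJ)/def2-SVP in the gas phase. Beside it stands a 28.4 kcal/mol reaction energy in electronic energy between the minima at the two ends of the path at B3LYP/def2-SVP//B3LYP-D3(BJ)/def2-SVP in the gas phase. In electronic energy in the gas phase, the change from B3LYP-D3(BJ)/def2-SVP to B3LYP/def2-SVP//B3LYP-D3(BJ)/def2-SVP moves the barrier, counted from the minimum at the reactant end of the path, by 0.2 kcal/mol, which counts as about the same.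

On to the next level, and the same questions. The saddle point now stands at a 75.5 kcal/mol barrier in electronic energy above the minimum at the reactant end of the path at M06-2X/def2-TZVP//B3LYP-D3(BJ)/def2-SVP in the gas phase. The two ends of the step come with a 28.5 kcal/mol reaction energy in electronic energy between the minima at the two ends of the path at M06-2X/def2-TZVP//B3LYP-D3(BJ)/def2-SVP in the gas phase. In electronic energy in the gas phase, the change from B3LYP-D3(BJ)/def2-SVP to M06-2X/def2-TZVP//B3LYP-D3(BJ)/def2-SVP moves the barrier, counted from the minimum at the reactant end of the path, by 0.7 kcal/mol, which counts as about the same.

One level remains, and I ask the same things once more. Here the step needs a 76.4 kcal/mol barrier in electronic energy above the minimum at the reactant end of the path at ωB97M-V/def2-TZVP//B3LYP-D3(BJ)/def2-SVP in the gas phase. With it comes a 28.9 kcal/mol reaction energy in electronic energy between the minima at the two ends of the path at ωB97M-V/def2-TZVP//B3LYP-D3(BJ)/def2-SVP in the gas phase. In electronic energy in the gas phase, the change from B3LYP-D3(BJ)/def2-SVP to ωB97M-V/def2-TZVP//B3LYP-D3(BJ)/def2-SVP raises the barrier, counted from the minimum at the reactant end of the path, by 1.6 kcal/mol.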